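`FC(F)(F)[C:5]#[N+:8][S-:1].CC(C)N(C)[C:3]#[N:7]>>CC(C)N(C)[c:3]1[s:1][n:8][c:5](C(F)(F)F)[n:7]1`

`FC(F)(F)[C:5]#[N+:8][S-:1].CCN(C)[C:3]#[N:7]>>CCN(C)[c:3]1[s:1][n:8][c:5](C(F)(F)F)[n:7]1`

The pair shown is made of two reactions of a single class: each time, from left to right as drawn, a 1,3-dipolar cycloaddition of a nitrile sulfide to a cyano group.

The isopropyl member and the ethyl member start from one and the same nitrile sulfide, the chain of S1, N8 and C5 with a trifluoromethyl group on C5. In each, this molecule stands on the left-hand side beside a cyano group, C3 triple-bonded to N7, whose C3 is attached to a tertiary amine nitrogen that also carries a methyl group. As drawn, the nitrile sulfide has a positive N8 and a negative S1. The right-hand side of each reaction is a single uncharged molecule built on a five-membered ring. Two bonds are new, and they are the same in both members: C5-N7 and S1-C3. They close the ring, which runs from S1 through N8, C5, N7 and C3 back to S1. The triple bonds C5-N8 and N7-C3 of the left-hand side stand as ring bonds on the right-hand side, and the formal charges on N8 and S1 are gone; no connection between two atoms is lost. The changed group is the second substituent on the amine nitrogen: isopropyl in the isopropyl member, ethyl in the ethyl member. That nitrogen is bonded to C3 on both sides, to the cyano carbon on the left and to the ring carbon between S1 and N7 on the right. The changed group thus sits one atom away from C3, further off from S1, N7, C5 and N8.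

The reaction energies compared are electronic ones, for the gas phase; lower means more negative or less positive, and a lower member is named only where the two differ by more than 1.0 kcal/mol; the four numbers rest on the structures optimised at B3LYP-D3(BJ)/def2-SVP; right-hand side less left-hand side, taken between the separate, relaxed molecules of the two sides: that is either member's reaction energy. The isopropyl member's reaction energy at B3LYP-D3(BJ)/def2-SVP amounts to -69.1 kcal/mol, the ethyl member's to -70.3 kcal/mol; the two differ by 1.2 kcal/mol, with the ethyl member the lower. The reaction energies at ωB97M-V/def2-TZVP are -75.4 kcal/mol (the isopropyl member) and -76.4 kcal/mol (the ethyl member): too close to call, the difference being 1.0 kcal/mol. The ethyl member's reaction energy less the isopropyl member's equals the energy of an exchange on paper, in which the ethyl member's reaction runs forwards and the isopropyl member's backwards. Putting ωB97M-V/def2-TZVP in place of B3LYP-D3(BJ)/def2-SVP shifts the isopropyl member's reaction energy by -6.3 kcal/mol and the ethyl member's by -6.1 kcal/mol; the difference was -1.2 kcal/mol and becomes -1.0 kcal/mol: a change of 0.2 kcal/mol. Within the class (40 counted pairs from 30 reactions), the median sizes are 4.3 kcal/mol for the shift of a reaction energy and 0.4 kcal/mol for the change of a difference; in eight pairs out of ten the change stays at 2.1 kcal/mol or less; a lower member is named at B3LYP-D3(BJ)/def2-SVP in 32 pairs; at ωB97M-V/def2-TZVP that member stays lower in 31, gives way in none, and the call is too close in 1; this pair is one of the pairs counted for the class. For a pair of the class that was not counted, estimate the difference at ωB97M-V/def2-TZVP by the one at B3LYP-D3(BJ)/def2-SVP; eight times out of ten the two lie within 2.1 kcal/mol; the ranking is kept in 31 of 32 ranked pairs; for a single reaction energy the median shift is 4.3 kcal/mol: at least twice a difference's 0.4 kcal/mol; the accuracy of either level is not what these counts test. The rule, applied to this pair, misses by 0.2 kcal/mol, within the 2.1 kcal/mol allowed; at B3LYP-D3(BJ)/def2-SVP the lower reaction energy belongs to the ethyl member; at ωB97M-V/def2-TZVP the call is too close.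

How often such an estimate holds was counted on some computed cases of the class; for further cases it may hold less often.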